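`COC[C:8](COC)=[S+:7][O-:6].FC(F)(F)[C:9]#[CH:2]`

C8-C9 and O6-C2 are the bonds to be made in `COC[C:8](COC)=[S+:7][O-:6].FC(F)(F)[C:9]#[CH:2]>>COC[C:8]1(COC)[S:7][O:6][CH:2]=[C:9]1C(F)(F)F`: which atoms and groups take part, and what allowance does the barrier of this step call for on a next step of its class?

The step drawn here, read from left to right, is a 1,3-dipolar cycloaddition of a sulfine (a thiocarbonyl oxide) to an alkyne.

The sulfine is `COC[C:8](COC)=[S+:7][O-:6]`. Its sulfur, S7, carries a formal positive charge and stands between C8, to which it is drawn with a double bond, and O6, which carries a formal negative charge and is drawn with a single bond to S7. C8 bears no hydrogen; it carries two identical methoxymethyl groups, each joined to C8 through its methylene carbon. Its partner, `[CH:2]#[C:9]C(F)(F)F`, is a terminal alkyne. The two ends of its triple bond, C9-C2, differ: C9 carries the trifluoromethyl group, and C2 carries the hydrogen.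

The ends of the three-atom unit C8, S7, O6 are C8 and O6, and these are the atoms that meet the alkyne. C8 meets C9, the carbon with the trifluoromethyl group, and C8-C9 forms. O6 meets C2, the carbon with the hydrogen, and O6-C2 forms. In the same step C8-S7 drops to a single bond and C9-C2 drops to a double bond. S7-O6 is drawn as a single bond on both sides of the arrow. At the saddle point the reacting atoms form a ring of five atoms.

The product, `COC[C:8]1(COC)[S:7][O:6][CH:2]=[C:9]1C(F)(F)F`, holds a new five-membered ring of C8, S7, O6, C2 and C9, with no formal charge on sulfur or oxygen. C8 is now a saturated ring carbon that keeps its two methoxymethyl groups.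

Both barriers are electronic energies in the gas phase, counted from the separated molecules, on geometries from B3LYP-D3(BJ)/def2-SVP. -0.8 kcal/mol: by so much this step's barrier moves from M06-2X/def2-TZVP, 16.8 kcal/mol, to ωB97M-V/def2-TZVP, 16.0 kcal/mol. In its class, 511 steps computed alike, the same change comes to -0.5 kcal/mol in the median and to between -1.1 kcal/mol and +0.2 kcal/mol in eight of ten: this step lies inside that span. A small median move, -0.5 kcal/mol: on a next step of this class computed alike allow for 0.7 kcal/mol around the barrier at M06-2X/def2-TZVP with the median added: so near the sum came to the barrier at ωB97M-V/def2-TZVP in eight of ten or more of these steps. For this step too the sum came within the allowance: 16.3 kcal/mol, 0.3 kcal/mol from its barrier at ωB97M-V/def2-TZVP.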